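Two paths lead away from the same pair of molecules, `[CH:5]#[C:4]C(C)(C)Cl` and `C[S:8][OH:7]`, and they differ in which end of the triple bond takes which atom. In the first molecule, C5 is the terminal carbon and still bears its own hydrogen, whereas C4 is attached to the carbon that holds the chlorine and two methyl groups. In the second molecule, S8 carries a methyl group and the O7-H7 unit.

One path is drawn as `CC(C)(Cl)[C:4]#[CH:5].C[S:8][OH:7]>>CC(C)(Cl)/[CH:4]=[CH:5]/[S@:8](C)=[O:7]`: S8 joins C5, H7 moves to C4, and the product is `C[S@](=O)/C=C/C(C)(C)Cl`. The other is drawn as `CC(C)(Cl)[C:4]#[CH:5].C[S:8][OH:7]>>CC(C)(Cl)[C:4](=[CH2:5])[S@@:8](C)=[O:7]`: S8 joins C4, H7 moves to C5, and the product is `[CH2:5]=[C:4]([S@@:8](C)=[O:7])C(C)(C)Cl`. On each path two bonds form and one breaks, and O7-H7 is the bond that breaks in both cases. The two products keep the same atoms and differ in the carbon that holds sulfur. The carbon-carbon link that starts as a triple bond is drawn as a double bond on both product sides, and O7-S8 goes from a single to a double bond on both paths.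

Three matters are open. How far has each changing bond come at each transition state? How high is each barrier? And in what respects do the two saddle points differ? For the discussion of structure, charges are IAO charges and bond orders are Wiberg bond orders in the IAO basis, at B3LYP-D3(BJ)/def2-SVP.

Consider the path that joins S8 to C5. The optimised structure has lengths of 1.55 Å for C4-H7 and 2.31 Å for C5-S8 and 1.10 Å for O7-H7 at the transition state of the sulfur at less substituted carbon path. Comparing these bonds, C5-S8 is further along than C4-H7 at the transition state of the sulfur at less substituted carbon path, and at the transition state of the sulfur at less substituted carbon path, O7-H7 is less advanced than C5-S8. For the two bonds at the moving hydrogen, at the transition state of the sulfur at less substituted carbon path, O7-H7 and C4-H7 are about equally far along.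

Now consider the path that joins S8 to C4, which has lengths of 1.44 Å for C5-H7 and 2.43 Å for C4-S8 and 1.16 Å for O7-H7 at the transition state of the sulfur at more substituted carbon path. The moving hydrogen is again the place to look: at the transition state of the sulfur at more substituted carbon path, O7-H7 and C5-H7 are about equally far along. As for the position along the two paths, the transition state is early in both paths.

The energies come next. Here, unless something else is named, barriers are counted from the separated molecules and given in electronic energy, in the gas phase, at ωB97M-V/def2-TZVP//B3LYP-D3(BJ)/def2-SVP. With that convention in place, the barrier in electronic energy above the separated molecules at ωB97M-V/def2-TZVP//B3LYP-D3(BJ)/def2-SVP in the gas phase on the sulfur at less substituted carbon path, 12.1 kcal/mol, and that on the sulfur at more substituted carbon path, 12.8 kcal/mol, are about the same. Set side by side, the barrier in electronic energy above the separated molecules at ωB97M-V/def2-TZVP//B3LYP-D3(BJ)/def2-SVP in the gas phase of the sulfur at more substituted carbon path and that of the sulfur at less substituted carbon path lie 0.7 kcal/mol apart, which counts as about the same. For the verdict on these two paths, the sulfur at less substituted carbon path and the sulfur at more substituted carbon path lie too close to name a winner. At the product end, the reaction energy in electronic energy between the separate, relaxed molecules of the two sides at ωB97M-V/def2-TZVP//B3LYP-D3(BJ)/def2-SVP in the gas phase on the sulfur at more substituted carbon path, -31.4 kcal/mol, is higher than that on the sulfur at less substituted carbon path, -33.8 kcal/mol.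

What, then, sets the two saddle points apart? At the bond that breaks on both paths, O7-H7 at the transition state of the sulfur at less substituted carbon path, 1.10 Å, is shorter than that bond at the transition state of the sulfur at more substituted carbon path, 1.16 Å. Turning to sulfur, the charge on S8 at the transition state of the sulfur at more substituted carbon path, 0.60 e, is more negative than that at the transition state of the sulfur at less substituted carbon path, 0.65 e. The two carbons of the former triple bond carry a charge of -0.18 e on C4 at the transition state of the sulfur at less substituted carbon path and a charge of -0.21 e on C5. On the other path, the same two carbons carry a charge of -0.34 e on C5 at the transition state of the sulfur at more substituted carbon path and a charge of -0.03 e on C4. Two further atoms remain, and the two paths are about the same in the charge on O7 and the charge on H7, all at the transition state.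

The comparison of barriers can be repeated on the same structures: the barrier in electronic energy above the separated molecules at B3LYP-D3(BJ)/def2-SVP in the gas phase on the sulfur at less substituted carbon path, 6.8 kcal/mol, and that on the sulfur at more substituted carbon path, 6.1 kcal/mol, are about the same.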